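Student: What does this step do, bond by bond, and what should I allow for on its barrier?

Tutor: Take the reaction as drawn: `O=C(C(F)(F)F)[C:5](COC/[CH:6]=[CH:2]/[CH:7]=[CH2:9])=[CH2:4]>>O=C(C(F)(F)F)[C@@:5]12COC[C@@H:6]1[CH:2]=[CH:7][CH2:9][CH2:4]2`. The step drawn here, read from left to right, is an intramolecular Diels-Alder reaction.

Start with the groups at the reacting atoms. The reactant is one open chain that carries both reacting units. One end of the chain is a conjugated diene running C6, C2, C7, C9. C9 is a terminal methylene, C2 and C7 each carry one hydrogen, and C6 carries one hydrogen and the tether. The other reacting unit is the double bond C4-C5. C4 is a terminal methylene. C5 carries no hydrogen: it bears the tether and a ketone carbonyl, and the carbon of that carbonyl holds a trifluoromethyl group. The tether between C6 and C5 is a methylene, an ether oxygen and a second methylene.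

Now the bonds. Two bonds form: C9-C4 joins the two terminal methylenes, and C6-C5 joins the two carbons that carry the tether. C9-C7, C2-C6 and C4-C5 are double bonds in the reactant, and each drops to a single bond. C7-C2, a single bond in the reactant, rises to a double bond.

What is new in the product, `O=C(C(F)(F)F)[C@:5]12[CH2:4][CH2:9][CH:7]=[CH:2][C@H:6]1COC2`, is a six-membered carbocycle of C5, C6, C2, C7, C9 and C4, fused along C6-C5 to a five-membered ring that holds the tether's oxygen. C5 now bears the ketone carbonyl, C4, C6 and a tether methylene; C6 bears one hydrogen, C2, C5 and the other tether methylene.

Electronic energies in the gas phase, barriers from the reactant at its lowest located minimum; both levels on geometries from B3LYP-D3(BJ)/def2-SVP. 22.6 kcal/mol at M06-2X/def2-TZVP, 23.0 kcal/mol at ωB97M-V/def2-TZVP: this step's barrier moves by +0.4 kcal/mol between the two. Of its class 329 steps are computed alike: for them that move has a median of +0.2 kcal/mol, and eight of ten lie between -0.2 kcal/mol and +0.7 kcal/mol: this step lies inside that span. A small median move, +0.2 kcal/mol: on a next step of this class computed alike allow for 0.5 kcal/mol around the barrier at M06-2X/def2-TZVP with the median added: so near the sum came to the barrier at ωB97M-V/def2-TZVP in eight of ten or more of these steps. This step's own sum, 22.8 kcal/mol, misses its barrier at ωB97M-V/def2-TZVP by 0.2 kcal/mol: within the allowance.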